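How do I read this step, atom by atom, from its structures alone?

Take the drawing slowly, and start with what sits on the atoms that react: `COc1ccc([C:7]#[N+:6][CH2-:8])cc1.C[CH:2]=[CH2:4]>>COc1ccc([C:7]2=[N:6][CH2:8][CH2:4][C@@H:2]2C)cc1`. As drawn, from left to right, this step is a 1,3-dipolar cycloaddition of a nitrile ylide to an alkene.

On the ylide, C7 carries a benzene ring with a methoxy group para to the point of attachment, and a triple bond joins C7 to N6, which bears the formal positive charge. N6 is bonded to C8, a methylene end with the formal negative charge. The second molecule, `[CH2:4]=[CH:2]C`, is propene: C2 carries a methyl group and one hydrogen, C4 is a methylene end with two hydrogens, and a double bond joins the two.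

The product side is one neutral molecule, `COc1ccc([C:7]2=[N:6][CH2:8][CH2:4][C@@H:2]2C)cc1`, with a five-membered ring. Its ring runs C7, N6, C8, C4, C2 and back to C7. C7-C2 is a new bond and C8-C4 is a new bond, and the drawing shows none broken outright. C2-C4 drops to a single bond. Between C7 and N6 the product has a double bond. C2 is a stereocentre in the product, drawn as one configuration, with its methyl group beside C7.

The comparison is of electronic energies in the gas phase; one set of geometries, optimised at B3LYP-D3(BJ)/def2-SVP, serves both levels; reaction energies are differences between the separate, relaxed molecules of the two sides. The reaction energy of this step is -70.7 kcal/mol at B3LYP-D3(BJ)/def2-SVP, -76.7 kcal/mol at ωB97M-V/def2-TZVP; the shift is -6.0 kcal/mol. Within the class, over 262 counted steps, the same change of level shifts the reaction energy by -6.6 kcal/mol in the median, by -7.9 kcal/mol to -5.8 kcal/mol in eight of ten; this step, one of those counted, lies inside that span. For a further step of this class, take 6.6 kcal/mol off its reaction energy at B3LYP-D3(BJ)/def2-SVP to estimate the one at ωB97M-V/def2-TZVP, allowing 1.3 kcal/mol, as far as that span reaches from the median; it is the shift's spread that the margin measures: how near either level comes to the true value is another matter. For this step the rule yields -70.7 kcal/mol less 6.6 kcal/mol, that is -77.3 kcal/mol; the calculation at ωB97M-V/def2-TZVP has -76.7 kcal/mol; the two values lie 0.6 kcal/mol apart, inside the margin.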